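`N#CC[C:10]#[N+:2][N-:7][C:3]1=[C:1]([CH3:6])CCCC1`

The bonds to be made and broken are H6-C10, which forms, and H6-C6, which breaks, in `N#CC[C:10]#[N+:2][N-:7][C:3]1=[C:1]([CH3:6])CCCC1>>N#CC/[CH:10]=[N:2]/[N:7]=[C:3]1/CCCC[C:1]1=[CH2:6]`. As drawn, from left to right, this step is a [1,6] shift of hydrogen from a methyl group, cis to the dipole on the far carbon of the vinyl group, to the nitrile carbon of an N-vinyl nitrile imine, giving an azine. This shift is one of two rival steps of this nitrile imine, and this calculation does not show it to beat the other, ring closure to a 4H-pyrazole. The molecule on the left is the nitrile imine, with its dipole spread over C10, N2 and N7. C10 is joined to N2 by a triple bond as drawn, N2 bears a formal plus charge and N7 a formal minus charge. C10 carries a cyanomethyl group and has no hydrogen on this side. N7 is attached to the ring carbon C3, and C3 is doubly bonded to the ring carbon C1. The ring has six members, all of them carbon. C6 is the methyl carbon on C1, and H6 is one of its three hydrogens. The molecule on the right is the azine, drawn with no formal charges. The former H6 is bonded to C10, and the link from C10 to N2 is drawn as a double bond. C3-N7 rises to a double bond. C1-C3 drops to a single bond. C6-C1 rises to a double bond, which makes C6 a methylene end on the ring, with two hydrogens. For both reaction energies the reactant side's energy is taken off the product side's: a difference between the reactant and the product, each at its lowest located minimum; geometries, harmonic frequencies and energies are all computed at B3LYP-D3(BJ)/def2-SVP in the gas phase; in this class one molecule becomes another. A correction of +0.3 kcal/mol leads from this step's reaction energy of -19.0 kcal/mol in electronic energy to -18.7 kcal/mol with zero-point energy. Every vibration keeps some energy even at absolute zero, its zero-point energy, and the correction is the change of that energy; as many molecules leave as entered, and what changes is how stiff the vibrations are. Leaving the class aside and counting all 17,607 computed steps in which one molecule becomes another, none larger than 26 non-hydrogen atoms, the correction has a median of 0.0 kcal/mol, and four in five lie between -0.9 kcal/mol and +1.9 kcal/mol; for a step whose class is not counted, that gives the rule by the count of molecules: the electronic reaction energy as it stands, margin 1.9 kcal/mol. Taken by itself, this class has 99 counted steps with a median correction of +0.7 kcal/mol, and +0.3 kcal/mol to +1.0 kcal/mol holds four in five; the step told here stands at the lower end of that range. For a further step of the class: add 0.7 kcal/mol to its electronic reaction energy to obtain the one with zero-point energy; margin 0.4 kcal/mol (how far that range reaches from its median: at least four in five of the counted steps stay within that margin); both margins are on the correction between the two kinds of energy, neither on the level's own error; 0.4 kcal/mol on a median correction of 0.7 kcal/mol: more than half: what the class adds for a further step is the direction of the correction more than a number. On this step the rule by the count of molecules adds nothing: -19.0 kcal/mol against -18.7 kcal/mol computed, 0.3 kcal/mol apart, inside the count's margin of 1.9 kcal/mol. The class's rule, worked likewise: -19.0 kcal/mol plus 0.7 kcal/mol gives -18.3 kcal/mol, and that lies 0.4 kcal/mol from the computed -18.7 kcal/mol, inside the class's margin of 0.4 kcal/mol; of the two the rule by the count of molecules lands nearer. On the same geometries the more reliable ωB97M-V/def2-TZVP gives this step an electronic reaction energy of -27.0 kcal/mol.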